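Here is the step, `C[n:4]1[n:5][n:2][c:9](-c2ccc(OC(F)(F)F)o2)[n:3]1>>C[N-:4][N+:3]#[C:9]c1ccc(OC(F)(F)F)o1.[N:5]#[N:2]`: how high is its barrier, and how does its transition state look?

The forecaster thought that the ring on the left would be stabilized and would be costly to open. Before we follow that thought any further, let us read the drawing slowly. The ring of the reactant has five atoms, four nitrogens and one carbon. Going round it, N4 is bonded to N5, N5 to N2, N2 to C9, C9 to N3, and N3 back to N4. N4 carries the methyl group. C9 carries the furan ring, and the far position of that furan bears the trifluoromethoxy group. Keep these labels in mind, since every later number belongs to one of these atoms.

Now look to the right of the arrow. C9-N2 and N4-N5 break, so N5 and N2 leave as one molecule of dinitrogen. N4, N3 and C9 remain as an open chain of three atoms, with a formal negative charge on N4 and a formal positive charge on N3. The drawing shows a triple bond for C9-N3 there, and a triple bond for N5-N2 in the dinitrogen.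

As drawn, from left to right, this step is a loss of dinitrogen from a 2,5-disubstituted tetrazole to a nitrile imine.

Let us stay with the forecaster for a moment, with no numbers in hand. The forecaster reasoned that energy would have to be spent on the ring before the departing nitrogen pair could gain triple-bond character. It expected the furan ring on C9 to give the developing nitrile imine some conjugative stabilization. It judged that the trifluoromethoxy group should matter little, since that group would be remote. The forecaster guessed one value for the barrier from these thoughts.

The two ring bonds came next. The forecaster argued that N4 would end up with the formal negative charge. It reasoned that breaking N4-N5 would let the remaining atoms relax toward the nitrile imine. It expected N4-N5 to be the more advanced of the two bonds, and it expected C9-N2 to keep its bonding for longer. The forecaster guessed a stretched distance for each of them.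

One thought remained, on the look of the transition state. The forecaster reasoned that the fragmentation would be uphill in enthalpy, since the product should be a high-energy dipole and the ring would be destroyed. It concluded that the transition state should resemble the products and be late. It pictured both ring bonds well past the midpoint of breaking.

Now we open the calculation, one item at a time, and we start with the height of the climb. What follows is enthalpy at ωB97M-V/def2-TZVP on geometries from B3LYP-D3(BJ)/def2-SVP in the gas phase wherever nothing else is named, with each barrier counted from the minimum at the reactant end of the path. For the loss of dinitrogen from the ring, the calculation gives a barrier in enthalpy above the minimum at the reactant end of the path at ωB97M-V/def2-TZVP//B3LYP-D3(BJ)/def2-SVP in the gas phase that comes to 48.5 kcal/mol. The blind forecast of 42.0 kcal/mol for the barrier in enthalpy above the minimum at the reactant end of the path at ωB97M-V/def2-TZVP//B3LYP-D3(BJ)/def2-SVP in the gas phase lies 6.5 kcal/mol under the calculated value. Next comes a 21.3 kcal/mol reaction energy in enthalpy between the minima at the two ends of the path at ωB97M-V/def2-TZVP//B3LYP-D3(BJ)/def2-SVP in the gas phase. Along the path the bonds change in one stage.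

Let us walk along that path and watch the two ring bonds. The optimised structures have C9-N2 measuring 1.36 Å at the reactant end of the path and C9-N2 measuring 1.80 Å at the transition state. The forecast of 2.00 Å for C9-N2 is 0.20 Å longer than the calculated value. The other breaking bond is next, and here the structures have N4-N5 measuring 1.33 Å at the reactant end of the path and N4-N5 measuring 2.10 Å at the transition state. The forecast of 2.10 Å for N4-N5 is exactly the calculated value and counts as a hit.

A second measure of the same two bonds comes now. By bond order is meant the Wiberg bond order in the IAO basis, by charge the IAO charge, at B3LYP-D3(BJ)/def2-SVP. The bond order of N4-N5 at the transition state, 0.37, is smaller than that of C9-N2, 0.54. Each of the two can also be set against its end point on the path. C9-N2 has covered 60% of the way to its product bond order at the transition state, and N4-N5 has covered 72% of the way to its product bond order. The bonds that remain are worth a look as well: the structure has a C9-N3 bond order of 1.80, an N5-N2 bond order of 2.48 and an N3-N4 bond order of 1.45. Now take the two breaking bonds as a pair. The two breaking bonds have made 66% of their change in bond order on average. You also asked how the transition state looks, and the blind forecast that the transition state would be late holds: this is a late transition state.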